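`CC(C)[C:8]1=[C:9](C(F)(F)F)[CH2:7][N:2]=[N:1][CH2:4]1>>CC(C)[C:8]([C:9](C(F)(F)F)=[CH2:7])=[CH2:4].[N:2]#[N:1]`

`CC(C)(C)O[C:8]1=[C:9](C(F)(F)F)[CH2:7][N:2]=[N:1][CH2:4]1>>CC(C)(C)O[C:8]([C:9](C(F)(F)F)=[CH2:7])=[CH2:4].[N:2]#[N:1]`

One class holds both reactions shown: taken from left to right as drawn, either one is a retro-Diels-Alder loss of dinitrogen from a 3,6-dihydropyridazine to a diene.

One swap separates the two drawings: C8 carries an isopropyl group in the isopropyl member and a tert-butoxy group, attached through its oxygen, in the tert-butoxy member. Left-hand side, each member: one molecule, a six-membered ring running C4, C8, C9, C7, N2, N1 and back to C4, with double bonds between C8 and C9 and between N1 and N2. Right-hand side, each member: two molecules. One is the nitrogen molecule, made of N1 and N2 with a triple bond between them. The other is an open chain of C4, C8, C9 and C7, with C4 and C7 as its methylene ends.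

The bond changes are common to both members. C7-N2 breaks and C4-N1 breaks, so the ring is gone and the two nitrogens leave as their own molecule. C7-C9 rises to a double bond, and so does C8-C4. C9-C8 drops to a single bond. N1-N2 is double on the left and triple on the right.

Now the group's place. On the left-hand side it sits on the ring atom C8, and on the right-hand side on the same C8, an inner carbon of the open chain. So it sits directly on an atom whose bonds change, on both sides of the arrow. C8 is also next to C4, one end of the broken C4-N1 bond, and two bonds from C7, the carbon that loses N2.

Only the medium changes; the reaction energies stay electronic and at B3LYP-D3(BJ)/def2-SVP; structures are not part of the comparison: reactants and products are the gas-phase ones in both media; a reaction energy is, for both members, the difference between the separate, relaxed molecules of the two sides, left-hand side subtracted from right-hand side; a difference of 1.0 kcal/mol or less is too close to call; above that, the lower reaction energy is the more negative or less positive one.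

In the gas phase the reaction energy of the isopropyl member is -27.9 kcal/mol and that of the tert-butoxy member -30.4 kcal/mol: the tert-butoxy member is lower in reaction energy by 2.5 kcal/mol.

For the reaction energy in a conductor-like polarizable continuum model of toluene the calculation returns -25.7 kcal/mol for the isopropyl member and -28.0 kcal/mol for the tert-butoxy member; the difference comes to 2.3 kcal/mol, and the lower value belongs to the tert-butoxy member.

The tert-butoxy member's reaction energy less the isopropyl member's equals the energy of an exchange on paper, in which the tert-butoxy member's reaction runs forwards and the isopropyl member's backwards.

The step from the gas phase to the conductor-like model of toluene changes the reaction energy of the isopropyl member by +2.2 kcal/mol and that of the tert-butoxy member by +2.4 kcal/mol; the difference reads -2.5 kcal/mol in the gas phase and -2.3 kcal/mol in the conductor-like model of toluene and so changes by 0.2 kcal/mol.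

Within the class (315 counted pairs from 253 reactions), a pair's difference changes by a median of 0.2 kcal/mol, against 1.7 kcal/mol for a reaction energy alone, both as sizes; in eight pairs out of ten the change is 0.4 kcal/mol or less; a lower member can be named in the gas phase in 240 pairs: in the conductor-like model of toluene the same member is lower in 233, the other in none, and the call is too close in 7; this pair was itself counted.

Looking ahead to the next pair of this class, no correction is applied: the difference in the gas phase is taken over in the conductor-like model of toluene, and eight times out of ten that misses by 0.4 kcal/mol or less; the ranking is kept in 233 of 240 ranked pairs; one reaction energy alone shifts by 1.7 kcal/mol in the median, at least double the 0.2 kcal/mol of a difference; agreement between the two settings is counted; the accuracy of the continuum model is a separate matter.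

Carried over unchanged, this pair's difference would be off by 0.2 kcal/mol, within the 0.4 kcal/mol allowed; in the gas phase as in the conductor-like model of toluene, the lower reaction energy belongs to the tert-butoxy member.

How often such an estimate holds was counted on some computed cases of the class; for further cases it may hold less often.

On the same geometries the more reliable ωB97M-V/def2-TZVP gives gas-phase reaction energies of -34.4 kcal/mol for the isopropyl member and -36.5 kcal/mol for the tert-butoxy member.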